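`Fc1ccccc1C[C:8]#[CH:1].C[S:6][OH:2]`

Start with the two partners as drawn. On one side stands an alkyne: C1 is the terminal carbon and still carries its own hydrogen, while C8 is the inner carbon, tied through a methylene to a benzene ring that has a fluorine on the ring carbon next to the point of attachment. On the other side stands a small sulfur compound: S6 carries a methyl group and O2, and O2 carries H2. The reaction as drawn is `Fc1ccccc1C[C:8]#[CH:1].C[S:6][OH:2]>>C[S@:6](/[CH:1]=[CH:8]/Cc1ccccc1F)=[O:2]`. As drawn, from left to right, this step is a syn addition of a sulfenic acid to an alkyne over five centres, giving the vinyl sulfoxide.

Reading across the arrow, C1-S6 and C8-H2 are new bonds, and O2-H2 breaks. C8-C1 is drawn as a triple bond on the left and a double bond on the right, and S6-O2 goes from a single bond to a double bond. The methylene and its ring stay on C8, and the methyl group stays on S6. Sulfur therefore ends up on the terminal carbon, and the hydrogen from oxygen ends up on the inner carbon.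

A chemist looking at this step has two plain questions. How high is the pass from the complex of the two partners to the vinyl sulfoxide? And when somebody quotes one figure as the barrier, which figure is it, given that one saddle point can be told in several kinds of energy?

To fix terms, here the level is ωB97M-V/def2-TZVP//B3LYP-D3(BJ)/def2-SVP in the gas phase, energies are told in electronic energy and a barrier is measured from the complex of the two partners, save where something else is named. On that footing the calculation gives a 23.1 kcal/mol barrier above the complex of the two partners, in electronic energy at ωB97M-V/def2-TZVP//B3LYP-D3(BJ)/def2-SVP in the gas phase. That is the starting figure, and the other kinds of energy can now be taken in turn. The next rung is a 20.8 kcal/mol barrier above the complex of the two partners, in electronic energy with zero-point energy at ωB97M-V/def2-TZVP//B3LYP-D3(BJ)/def2-SVP in the gas phase. The rung after it is a 19.9 kcal/mol barrier above the complex of the two partners, in enthalpy at ωB97M-V/def2-TZVP//B3LYP-D3(BJ)/def2-SVP in the gas phase. Free energy then offers a 21.4 kcal/mol barrier above the complex of the two partners, in free energy (harmonic, 1 atm) at ωB97M-V/def2-TZVP//B3LYP-D3(BJ)/def2-SVP in the gas phase. The treatment of the low modes brings a 21.5 kcal/mol barrier above the complex of the two partners, in free energy (low modes after Grimme, 1 atm) at ωB97M-V/def2-TZVP//B3LYP-D3(BJ)/def2-SVP in the gas phase.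

One choice remains. The standard state of a free energy for a dissolved species is the fixed reference concentration at which that species is taken to stand, where a gas is referred to a fixed pressure. With that choice the harmonic treatment offers a 21.4 kcal/mol barrier above the complex of the two partners, in free energy (harmonic, 1 M) at ωB97M-V/def2-TZVP//B3LYP-D3(BJ)/def2-SVP in the gas phase. The low-mode treatment offers a 21.5 kcal/mol barrier above the complex of the two partners, in free energy (low modes after Grimme, 1 M) at ωB97M-V/def2-TZVP//B3LYP-D3(BJ)/def2-SVP in the gas phase.

Now for where the step leads. The path ends with a reaction energy of -15.8 kcal/mol between the minima at the two ends of the path, in electronic energy at B3LYP-D3(BJ)/def2-SVP in the gas phase. It also ends with a reaction energy of -24.0 kcal/mol between the minima at the two ends of the path, in electronic energy at ωB97M-V/def2-TZVP//B3LYP-D3(BJ)/def2-SVP in the gas phase.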